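The diene `[CH2:9]=[CH:2]/[CH:7]=[CH:5]/C` carries a methyl group on C5, and the diene `C=C/C=C/C(F)(F)F` carries a trifluoromethyl group on that same carbon. The other reactant in both cases is `[CH2:6]=[C:1](C#N)C#N`, with two cyano groups on C1 and a methylene end at C6. For the methyl member, the reaction as drawn is `C/[CH:5]=[CH:7]/[CH:2]=[CH2:9].N#C[C:1](C#N)=[CH2:6]>>C[C@H:5]1[CH:7]=[CH:2][CH2:9][C:1](C#N)(C#N)[CH2:6]1`. Two bonds form, C5-C6 and C9-C1, and a six-membered ring closes. The changed group stands directly on an atom that gains a bond.

What should that change do? The forecaster reasoned that the methyl group would raise the highest occupied orbital of the diene and shrink its gap to the empty orbital of the dienophile. The trifluoromethyl group was thought to do the opposite by withdrawing density inductively. The forecaster expected two electron-poor partners to react sluggishly. It concluded that the methyl member would have the lower barrier. It reasoned that a mismatch acting directly on a reacting carbon would make the gap between the two barriers a clear one.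

What follows is electronic energy at ωB97M-V/def2-TZVP on geometries from B3LYP-D3(BJ)/def2-SVP in the gas phase, with each barrier counted from the separated molecules, wherever nothing else is named. The blind forecast that the methyl member would have the lower barrier holds: the barrier in electronic energy above the separated molecules at ωB97M-V/def2-TZVP//B3LYP-D3(BJ)/def2-SVP in the gas phase for the trifluoromethyl member, 16.0 kcal/mol, is higher than that for the methyl member, 13.9 kcal/mol. The barrier in electronic energy above the separated molecules at ωB97M-V/def2-TZVP//B3LYP-D3(BJ)/def2-SVP in the gas phase of the trifluoromethyl member lies 2.1 kcal/mol above that of the methyl member. On the size of that gap, the blind forecast of 4.0 kcal/mol for the gap by which the methyl member would lie below the other, both barriers taken in electronic energy above the separated molecules at ωB97M-V/def2-TZVP//B3LYP-D3(BJ)/def2-SVP in the gas phase, came out 1.9 kcal/mol too large, which counts as a hit.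

How long are the two new bonds at each transition state? The group stands on C5. The next bond to ask about is C5-C6, with C9-C1 at the other end of the diene. C5-C6 at the transition state of the methyl member, 2.03 Å, is shorter than C9-C1, 2.56 Å. C5-C6 at the transition state of the trifluoromethyl member, 2.04 Å, is shorter than C9-C1, 2.58 Å.

What do the bond orders add? Bond orders are Wiberg bond orders in the IAO basis, at B3LYP-D3(BJ)/def2-SVP. For the methyl case, at the transition state of the methyl member, C9-C1 is less advanced than C5-C6. The fluorinated case reads alike in form: at the transition state of the trifluoromethyl member, C9-C1 is less advanced than C5-C6. As for the place of the saddle point along the path, the transition state is early in both members. Across the pair, the two members are about the same in the C9-C1 distance, the C5-C6 distance, the mean share of their change in bond order that the two forming bonds have made and the synchronicity, all at the transition state.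

Where does the step end? The reaction energy in electronic energy between the separate, relaxed molecules of the two sides at ωB97M-V/def2-TZVP//B3LYP-D3(BJ)/def2-SVP in the gas phase for the trifluoromethyl member, -47.5 kcal/mol, is lower than that for the methyl member, -46.4 kcal/mol.

One further pair of barriers remains to be seen. The calculation also yields a barrier for the methyl member of 7.8 kcal/mol in electronic energy above the separated molecules at B3LYP-D3(BJ)/def2-SVP in the gas phase, and beside it a barrier for the trifluoromethyl member of 8.8 kcal/mol in electronic energy above the separated molecules at B3LYP-D3(BJ)/def2-SVP in the gas phase.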